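The first thought on seeing `FC(F)(F)c1cccc([C@H:7]([CH:1]=[CH2:5])[O:2][C:6](C(F)(F)F)=[NH:8])c1>>FC(F)(F)c1cccc(/[CH:7]=[CH:1]\[CH2:5][NH:8][C:6](C(F)(F)F)=[O:2])c1` goes to the bonds that must change. As drawn, from left to right, this step is a [3,3]-sigmatropic rearrangement of an allylic imidate to an amide (the Overman type). O2-C7 breaks and N8-C5 forms, with C5 being the alkene end and O2 and N8 both sitting on C6. Around the same atoms C1-C5 drops to a single bond and C7-C1 rises to a double bond. N8-C6 drops to a single bond and C6-O2 rises to a double bond. C7 carries the aryl ring, and C6 carries a trifluoromethyl group.

The forecaster reasoned that the trifluoromethyl group on C6 would make the nitrogen less nucleophilic and would raise the barrier a little. The forecaster argued that conjugation with the aryl ring on C7 should lower the barrier a little. The forecaster inferred a figure for the barrier from these two opposing effects. The forecaster thought that the aryl ring should stabilise positive charge at C7 as O2-C7 stretched. O2-C7 should then be somewhat long at the transition state, and N8-C5 should still be long. The forecaster reasoned, probably mistakenly, that the trifluoromethyl group should strongly stabilise the amide product, whose stability in fact comes mainly from its C=O bond and amide resonance. It judged that this pull toward the reactant side would stop short of a truly early transition state, and that the transition state should be central.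

Now to the calculated structures, beginning with the bond that has to break. That bond starts out with an O2-C7 distance of 1.45 Å at the reactant end of the path. The optimised transition state then has an O2-C7 distance of 2.04 Å at the transition state. The forecast of 2.05 Å for O2-C7 turned out 0.01 Å too long, which counts as a hit.

The forming bond is the next thing to look at on the same structure, which shows an N8-C5 distance of 2.31 Å. The forecast of 2.20 Å for N8-C5 turned out 0.11 Å too short, which counts as a hit. The finished bond has an N8-C5 distance of 1.45 Å at the product end of the path. At the transition state the reacting atoms form a ring of six atoms, laid out as a chair.

How far have the bonds come by that point? The bond orders are of Wiberg's kind, in the IAO basis and the charges are IAO charges, at B3LYP-D3(BJ)/def2-SVP. The transition state carries a bond order of 0.24 for N8-C5 at the transition state and a bond order of 0.32 for O2-C7. The carbon chain of the allyl part has a bond order of 1.34 for C7-C1 and a bond order of 1.58 for C1-C5. Around C6 the calculation has a bond order of 1.38 for C6-O2 and a bond order of 1.57 for N8-C6. N8-C5 has made 25% of its change in bond order, and O2-C7 has made 63% of its change in bond order. On average the two forming and breaking bonds stand at 44% of their change in bond order, and the calculation adds a synchronicity of 0.56 at the transition state. The blind forecast that the transition state would be central holds: the saddle point is central. Along the path N8-C5 lags behind O2-C7, and the path has a single stage.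

That leaves the energy of the step. The setting, unless another is named: electronic energy, ωB97M-V/def2-TZVP//B3LYP-D3(BJ)/def2-SVP, the gas phase, with a barrier measured from the minimum at the reactant end of the path. Between reactant and amide the calculation has a reaction energy that comes to -18.0 kcal/mol between the minima at the two ends of the path, in electronic energy at ωB97M-V/def2-TZVP//B3LYP-D3(BJ)/def2-SVP in the gas phase. The surrounding medium comes in as well. At B3LYP-D3(BJ)/def2-SVP, in electronic energy, the SMD (solvation model based on density) continuum model of toluene in place of the gas phase lowers the barrier, counted from the reactant at its lowest located minimum, by 1.6 kcal/mol. At B3LYP-D3(BJ)/def2-SVP, in electronic energy, the SMD (solvation model based on density) continuum model of acetonitrile in place of the gas phase lowers the barrier, counted from the reactant at its lowest located minimum, by 2.9 kcal/mol.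

The height of the climb itself comes at the end. Level after level on the same structures (the saddle point and the minima on both sides, from B3LYP-D3(BJ)/def2-SVP), the barrier in electronic energy above the minimum at the reactant end of the path in the gas phase reads 28.7 kcal/mol at B3LYP-D3(BJ)/def2-SVP, 28.5 kcal/mol at B3LYP-D3(BJ)/def2-TZVP, 36.7 kcal/mol at M06-2X/6-31G(d), 33.5 kcal/mol at PBE0-D3(BJ)/def2-SVP and 35.7 kcal/mol at ωB97M-V/def2-TZVP. The blind forecast of 25.0 kcal/mol for the barrier in electronic energy above the minimum at the reactant end of the path at ωB97M-V/def2-TZVP//B3LYP-D3(BJ)/def2-SVP in the gas phase turned out 10.7 kcal/mol too low.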